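On seeing `CCCC[N@@H+:8](Cc1c[nH]c(=O)[nH]c1=O)[C@@:6](Oc1ccccc1)(OC(C)(C)C)[O-:9].[O:3]=[c:2]1[nH:5]cccc1>>C(c1c([nH]c(=O)[nH]c1)=O)[N:8]([C@:6](OC(C)(C)C)(Oc1ccccc1)[OH:9])CCCC.[OH:3][c:2]1[n:5]cccc1`, the forecaster thought of the pyridone as a shuttle for two protons. What happens here is a proton relay through 2-pyridone that turns a zwitterionic tetrahedral adduct into the neutral form.

Reading the drawing for myself: in the substrate, N8 bears H8 and a formal plus charge, O9 bears a formal minus charge, and N8 and O9 are both bonded to C6. C6 also carries a phenoxy group and a tert-butoxy group. In the pyridone, H5 sits on the ring nitrogen N5, and O3 is the carbonyl oxygen on C2. O9-H5 forms and H8-O3 forms. N8-H8 breaks and N5-H5 breaks. In the products, both formal charges are gone, the former H5 sits on O9, and the former H8 sits on O3.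

The forecaster reasoned that the pyridone would bridge the two charged sites. It thought the separated charges would be poorly supported in the gas phase. It expected a very basic alkoxide beside a quite acidic ammonium. It concluded that neutralising both charges should be strongly favourable even after paying for the tautomer change. The barrier should then involve little more than ring organisation and slight heavy-atom motion, and the forecaster assumed that free energy corrections might reduce it further.

For the two breaking bonds, the forecaster judged the pull of the alkoxide on H5 to be the strongest driving force. That pull should give the pyridone pyridonate character and should make O3 basic enough to strip H8 from N8. The forecaster expected a clearly stretched N5-H5 bond at the saddle point. It expected N8-H8 to be stretched less, because H8 should move only in response to the first transfer.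

Behind geometries and energies stands OrbMol v2, a neural network potential. Barriers start from the reactant-side minimum, in gas-phase free energy (298 K, 1 atm, Grimme's treatment of low modes); at the start of the path the molecules form one complex.

For the height of this step, the computation shows a barrier of 4.6 kcal/mol. The blind guess of 3.0 kcal/mol for the barrier lay 1.6 kcal/mol too low. Beside it stands a 2.7 kcal/mol reaction energy between the path's two minima, the products staying together as one complex. At this level and between these minima the step is uphill, so the guess that it would be strongly favourable did not hold. The start is one located arrangement of the partners, in one conformer, which need not be the lowest.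

Now the geometry. Wiberg bond orders are those of GFN2-xTB. For the new bond at O9, the computed structure shows O9-H5 measuring 1.04 Å in the transition structure, with a bond order of 0.68 for O9-H5. For comparison, take O9-H5 measuring 1.00 Å at the product end of the path. At O3, the other new bond shows H8-O3 measuring 1.32 Å in the transition state, with a bond order of 0.34 for H8-O3. Its reference value is H8-O3 measuring 1.00 Å at the path's end. Two heavy-atom bonds also enter the picture, with a bond order of 1.07 for C6-O9 at the saddle and a bond order of 1.28 for O3-C2.

Over on the ammonium side, the computed values are N8-H8 measuring 1.04 Å at the start of the path and N8-H8 measuring 1.20 Å at the saddle. The forecast of 1.15 Å for N8-H8 came out 0.05 Å too short. The same bond shows a bond order of 0.54 for N8-H8.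

Then comes the bond at the pyridone nitrogen, with a bond order of 0.17 for N5-H5. The two structures give N5-H5 measuring 1.05 Å at the reactant end and N5-H5 measuring 1.58 Å in the transition structure. The guess of 1.30 Å for N5-H5 proved 0.28 Å too short. The potential stands in for ωB97M-V with def2-TZVPD. The energy of the saddle point was lowered by three tenths of a kcal/mol, to match DFT on similar steps.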